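Which bonds change in `[BH3-:4][NH3+:6].C/[N:1]=[CH:9]/c1cccc(F)c1>>[BH2:4][NH2:6].C[NH:1][CH2:9]c1cccc(F)c1`, and what barrier does the step have?

In the amine borane `[BH3-:4][NH3+:6]`, B4 and N6 are directly bonded. B4 carries three hydrogens, H4 among them, and is drawn with a formal negative charge. N6 also carries three hydrogens, H6 among them, and is drawn with a formal positive charge. Nothing but hydrogen sits on these two atoms beyond each other. In the imine `C/[N:1]=[CH:9]/c1cccc(F)c1`, N1 bears a methyl group and is doubly bonded to C9. C9 carries one hydrogen and a benzene ring, and that ring has a fluorine atom in the meta position relative to C9. As drawn, from left to right, this step is a transfer of two hydrogens from an amine borane to an imine.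

The hydrogen on nitrogen goes to nitrogen: the H6-N6 bond breaks and the H6-N1 bond forms. The hydrogen on boron goes to carbon: the B4-H4 bond breaks and the H4-C9 bond forms. The two hydrogens thus come from neighbouring atoms of the amine borane and arrive on neighbouring atoms of the imine. In the same step, C9-N1 drops to a single bond. The methyl group and the fluorinated ring keep all their bonds as drawn. The product `C[NH:1][CH2:9]c1cccc(F)c1` is a secondary amine in which N1 now bears the former H6 and C9 now bears the former H4 beside its original hydrogen. In `[BH2:4][NH2:6]`, B4 and N6 each bear two hydrogens, and neither atom is drawn with a formal charge.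

Barriers from the separated molecules, in electronic energy, in the gas phase, on geometries optimised at B3LYP-D3(BJ)/def2-SVP. At B3LYP-D3(BJ)/def2-SVP this step's barrier is 6.9 kcal/mol, at B3LYP-D3(BJ)/def2-TZVP 11.1 kcal/mol: a move by +4.2 kcal/mol. That move has a median of +4.4 kcal/mol in its class (44 steps computed alike) and runs from +4.1 kcal/mol to +5.1 kcal/mol in eight of ten: this step lies inside that span. What to allow for on a next step of this class computed alike: 0.7 kcal/mol around the barrier at B3LYP-D3(BJ)/def2-SVP with the class's median added, as in eight of ten or more of these steps. On this step itself 6.9 kcal/mol with the median added gives 11.3 kcal/mol, 0.2 kcal/mol from the 11.1 kcal/mol at B3LYP-D3(BJ)/def2-TZVP: within that allowance.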